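`CC(C)(C)OC(=O)[C:5](=[CH2:8])[CH2:2][Se@@:1](C)=[O:7]`

Which groups sit on the reacting atoms? Se1 carries a methyl group and the oxygen O7 and is bound to the methylene carbon C2. Next to C2 stands C5, which bears the tert-butyl ester group and a double bond to the methylene end C8: `CC(C)(C)OC(=O)[C:5](=[CH2:8])[CH2:2][Se@@:1](C)=[O:7]>>CC(C)(C)OC(=O)[C:5]([CH2:8][O:7][Se:1]C)=[CH2:2]`.

What changes between the two sides? C8-O7 forms and C2-Se1 breaks. In the same step C5-C2 rises to a double bond. C8-C5 drops to a single bond, and Se1-O7 drops to a single bond. The reacting atoms O7, Se1, C2, C5 and C8 form a ring of five atoms at the transition state.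

As drawn, from left to right, this step is a [2,3]-sigmatropic rearrangement of an allylic sulfoxide or selenoxide (the Mislow-Evans type).

What should the structures say about the energies? One would expect a compact transition state with bond making and bond breaking well synchronized. The forecaster reasoned that the polarized and nucleophilic oxygen and the long and weak carbon-selenium bond should both ease the step. The forecaster judged that the ester group on C5 would help only marginally. The forecaster reasoned that a weak dipolar selenium-oxygen linkage would give way to a covalent carbon-oxygen bond, and that the step should end clearly downhill.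

How high is the saddle point? Unless something else is named, an energy here is an electronic energy at ωB97M-V/def2-TZVP on geometries from B3LYP-D3(BJ)/def2-SVP in the gas phase and a barrier is counted from the reactant at its lowest located minimum. The calculation arrives at a 13.0 kcal/mol barrier in electronic energy above the reactant at its lowest located minimum at ωB97M-V/def2-TZVP//B3LYP-D3(BJ)/def2-SVP in the gas phase. The blind forecast of 12.0 kcal/mol for the barrier in electronic energy above the reactant at its lowest located minimum at ωB97M-V/def2-TZVP//B3LYP-D3(BJ)/def2-SVP in the gas phase proved 1.0 kcal/mol too low, which counts as a hit.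

Does the count have another starting point? The same saddle point has a second one, and there the calculation shows a 14.2 kcal/mol barrier in electronic energy above the minimum at the reactant end of the path at ωB97M-V/def2-TZVP//B3LYP-D3(BJ)/def2-SVP in the gas phase.

What do other levels make of the same geometries? With the saddle point and the minima on both sides kept as optimised at B3LYP-D3(BJ)/def2-SVP, the barrier in electronic energy above the reactant at its lowest located minimum in the gas phase comes to 8.0 kcal/mol at B3LYP-D3(BJ)/def2-SVP, 10.1 kcal/mol at PBE0-D3(BJ)/def2-TZVP, 14.2 kcal/mol at ωB97X-D/def2-TZVP and 13.0 kcal/mol at ωB97M-V/def2-TZVP. Against the geometry's own level, in electronic energy in the gas phase, the change from B3LYP-D3(BJ)/def2-SVP to PBE0-D3(BJ)/def2-TZVP//B3LYP-D3(BJ)/def2-SVP raises the barrier, counted from the reactant at its lowest located minimum, by 2.1 kcal/mol. Likewise, in electronic energy in the gas phase, the change from B3LYP-D3(BJ)/def2-SVP to ωB97X-D/def2-TZVP//B3LYP-D3(BJ)/def2-SVP raises the barrier, counted from the reactant at its lowest located minimum, by 6.2 kcal/mol.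

Where does the step lead? The path opens with a reaction energy of -15.8 kcal/mol in electronic energy between the minima at the two ends of the path at B3LYP-D3(BJ)/def2-SVP in the gas phase. Next comes a reaction energy of -12.3 kcal/mol in electronic energy between the minima at the two ends of the path at ωB97M-V/def2-TZVP//B3LYP-D3(BJ)/def2-SVP in the gas phase. The calculation also yields a reaction energy of -13.5 kcal/mol in electronic energy between the reactant and the product, each at its lowest located minimum at ωB97M-V/def2-TZVP//B3LYP-D3(BJ)/def2-SVP in the gas phase. The blind forecast of -15.0 kcal/mol for the reaction energy in electronic energy between the reactant and the product, each at its lowest located minimum at ωB97M-V/def2-TZVP//B3LYP-D3(BJ)/def2-SVP in the gas phase proved 1.5 kcal/mol too low, which counts as a hit.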